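As drawn in `O=[C:5]=[CH:3]Cl.C[C:6]1=[CH:4]C1>>C[C@:6]12C[C@H:4]1[C@H:3](Cl)[C:5]2=O`, C3 bears a chlorine and a hydrogen, C5 beside it bears an oxygen, C6 bears a methyl group, and C4 bears a hydrogen, with a ring methylene group bonded to both C6 and C4. The step drawn here, read from left to right, is a [2+2] cycloaddition of a ketene with an alkene to a cyclobutanone.

The ketene partner, `O=[C:5]=[CH:3]Cl`, is chloroketene. Its carbon C5 carries two double bonds, one to the oxygen and one to C3, and it bears no hydrogen and no other group. The alkene partner, `C[C:6]1=[CH:4]C1`, is methylcyclopropene, a three-membered carbon ring whose double bond, C6-C4, lies within the ring. The two ends of that double bond differ as drawn: C6 holds the methyl group outside the ring, and C4 holds a hydrogen. The third ring atom is unlabelled and carries two hydrogens.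

Two bonds form. C3-C4 joins the chlorine-bearing carbon of the ketene to the hydrogen-bearing alkene carbon, and C5-C6 joins the carbon bonded to oxygen to the methyl-bearing alkene carbon. In the same step, C3-C5 drops to a single bond and C6-C4 drops to a single bond. The carbon-oxygen double bond and the carbon-chlorine bond are drawn unchanged on both sides, and the methylene group keeps its two ring bonds.

What is new in the product, `C[C@:6]12C[C@H:4]1[C@H:3](Cl)[C:5]2=O`, is a four-membered carbon ring that shares the bond C6-C4 with the three-membered ring. C3, C4 and C6 are drawn as stereocentres.

The geometries come from B3LYP-D3(BJ)/def2-SVP; the barriers, electronic energies in the gas phase, count from the separated molecules. At B3LYP/def2-SVP this step's barrier is 15.6 kcal/mol, at B3LYP-D3(BJ)/def2-SVP 8.7 kcal/mol: a move by -6.9 kcal/mol. For that change the class's median is -6.1 kcal/mol over 86 steps computed alike; eight of ten lie between -7.0 kcal/mol and -5.3 kcal/mol; this step lies inside that span. A next step of this class computed alike: its barrier at B3LYP/def2-SVP plus the class's median, give or take 0.9 kcal/mol, is what to expect at B3LYP-D3(BJ)/def2-SVP: it held in eight of ten or more of these steps. Held against this step: the sum, 9.5 kcal/mol, lies 0.8 kcal/mol from the barrier at B3LYP-D3(BJ)/def2-SVP, 8.7 kcal/mol: inside the allowance.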